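Let us read the drawing before anything else. The reactant is `C[C@H:4]1O[C@@:2]1(C)[N:8]=[C:5]=O`. We have a three-membered ring made of C2, C4 and an oxygen. C4 carries a methyl group and a hydrogen. C2 carries a methyl group and the nitrogen N8 of an isocyanate group, whose central carbon is C5. The product is `C[C@H:4]1O[C:2](C)=[N:8][C:5]1=O`, a five-membered ring in which the same oxygen still bridges C2 and C4.

Which bonds have to change? Between the two drawings C2-C4 breaks and C4-C5 forms. In the drawings C2-N8 rises to a double bond, and N8-C5 drops to a single bond. The four reacting atoms C2, C4, C5 and N8 make up a ring of four atoms at the saddle point.

What would one guess from the structures alone? The forecaster reasoned that lone pairs on the ring oxygen and on N8 would stabilise positive character at C2 as the breaking bond stretches, and that the methyl group on C2 would help as well. The forecaster judged the isocyanate carbon to be a strong electrophile, so that C4 could approach it while still held by C2. It reasoned that opening the small ring would make the stretch cheaper. Against this the forecaster held that cleaving a carbon-carbon bond and bending the isocyanate group toward C4 should cost energy. The forecaster expected the breaking bond to be the further along of the two, because the cleavage was thought to be what the ring opening and the lone pairs promote.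

Now the geometry of the saddle point. The calculation gives 2.13 Å for C4-C5 and 1.88 Å for C2-C4 at the transition state. For the forming bond, the forecast of 2.15 Å for C4-C5 came out 0.02 Å too long, which counts as a hit. For the breaking bond, the forecast of 2.05 Å for C2-C4 came out 0.17 Å too long.

How far has each bond come? A word on definitions: charges are IAO charges and bond orders are Wiberg bond orders in the IAO basis, at B3LYP-D3(BJ)/def2-SVP on the data set's geometries. The calculation gives a C4-C5 bond order of 0.30 at the transition state and a C2-C4 bond order of 0.42. In terms of shares, C4-C5 has made 32% of its change in bond order, and C2-C4 has made 55% of its change in bond order. The blind forecast that C2-C4 would be further along than C4-C5 at the transition state has the numbers leaning in its favour: they put C2-C4 ahead, though not by enough on every measure for a firm call. The two bonds around the nitrogen show a C2-N8 bond order of 1.12 at the transition state and an N8-C5 bond order of 1.53. What of the positive character at C2? The calculation puts 0.45 e on C2 and -0.08 e on C4. As for where the saddle point stands between the two sides, on average the two forming and breaking bonds stand at 44% of their change in bond order, and the saddle point is central.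

Only now do we ask how high the hill is. The convention for that: energies are given in electronic energy at B3LYP-D3/TZVP in the gas phase, unless something else is named, and a barrier is counted from the reactant as the data set optimised it on its own. The energies are the RGD1 data set's own, at B3LYP-D3/TZVP; the set assigned the saddle point to this reaction with a trained classifier and reports no path followed from it at a DFT level; bond orders and charges are ours, at B3LYP-D3(BJ)/def2-SVP on the data set's geometries. The calculation gives a barrier of 59.1 kcal/mol in electronic energy at B3LYP-D3/TZVP in the gas phase (above the reactant as the data set optimised it on its own). Against that number, the blind forecast of 34.0 kcal/mol for the barrier in electronic energy at B3LYP-D3/TZVP in the gas phase (above the reactant as the data set optimised it on its own) came out 25.1 kcal/mol too low.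

How do the two sides compare? The calculation gives a reaction energy of -22.3 kcal/mol in electronic energy at B3LYP-D3/TZVP in the gas phase (between the molecules of the two sides, each as the data set optimised it on its own). For the back reaction the calculation gives a reverse barrier of 81.4 kcal/mol in electronic energy at B3LYP-D3/TZVP in the gas phase (above the product as the data set optimised it on its own).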